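`c1ccc(CC[S@H+:1][SiH2-:3])cc1>>c1ccc(CC[S:1][SiH3:3])cc1`

`Fc1ccc(C[S@H+:1][SiH2-:3])cc1>>Fc1ccc(C[S:1][SiH3:3])cc1`

Each of the two reactions drawn here, read from left to right, is a shift of a hydrogen from sulfur to silicon in the Lewis adduct of a silylene with a single thiol molecule, the second half of the insertion into the S-H bond, computed in the gas phase.

Both reactions share one reacting core. In each reactant a sulfur, S1, is bonded to a silicon, Si3. S1 carries a formal positive charge, and Si3 carries a formal negative charge and two hydrogens of its own. S1 also bears the hydrogen H1 and one carbon substituent. The same two bonds change as drawn in both reactions: Si3-H1 forms and S1-H1 breaks, in the same step. The group that differs is the carbon substituent, which stands directly on S1, the atom whose bond to H1 breaks. In the benzyl member a two-carbon chain runs from S1 to an unsubstituted phenyl ring. In the 4-fluorophenyl member a single methylene carbon links S1 to a phenyl ring with a fluorine para to that methylene, so the fluorine stands further off from the reacting atoms, out on the ring. Each product is a neutral sulfide with no formal charges: S1 holds the carbon substituent and Si3, and Si3 now carries three hydrogens.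

One set of geometries, from B3LYP-D3(BJ)/def2-SVP, serves both kinds of energy, and the harmonic frequencies come from there too; gaps of 1.0 kcal/mol or less are left uncalled; both members' barriers are counted from the reactant at its lowest located minimum; the level and the medium stay the same throughout: B3LYP-D3(BJ)/def2-SVP, in the gas phase; a zero-point-corrected energy holds the electronic energy and the zero-point energy of the harmonic vibrations.

In electronic energy the barrier is 17.9 kcal/mol for the benzyl member and 15.9 kcal/mol for the 4-fluorophenyl member; the gap is 2.0 kcal/mol, and the lower barrier is the 4-fluorophenyl member's.

In the zero-point-corrected energy the calculation gives 15.3 kcal/mol for the benzyl member and 13.6 kcal/mol for the 4-fluorophenyl member; the 4-fluorophenyl member's is the lower by 1.7 kcal/mol.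

The barriers move by -2.6 kcal/mol for the benzyl member and by -2.3 kcal/mol for the 4-fluorophenyl member between electronic energy and the zero-point-corrected energy; with its sign, as the 4-fluorophenyl member's barrier less the benzyl member's, the gap reads -2.0 kcal/mol and then -1.7 kcal/mol: a move of 0.3 kcal/mol.

Among 123 counted pairs that 117 reactions of the class form, the sizes of the moves have these medians: 2.3 kcal/mol for a barrier, 0.1 kcal/mol for a gap; for eight of ten gaps the move is 0.2 kcal/mol or less; of the 50 pairs whose gap is called in electronic energy, the order in the zero-point-corrected energy is the same in 49, the reverse in none and too close to call in 1; the class's count takes in this pair too.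

Should a further pair of this class come up, the estimate of the gap in the zero-point-corrected energy is the gap in electronic energy, to within 0.2 kcal/mol in eight cases of ten; a single barrier is another matter: its median move, 2.3 kcal/mol, is at least twice the gap's, 0.1 kcal/mol; the 0.2 kcal/mol comes from the spread of the gaps' moves and says nothing of the error of the harmonic treatment.

This pair's gap moves by 0.3 kcal/mol, beyond the allowance of 0.2 kcal/mol; the order of the two holds, with the 4-fluorophenyl member the lower in electronic energy as in the zero-point-corrected energy.

How often such an estimate holds was counted on some computed cases of the class; for further cases it may hold less often.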